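The groups on and next to the reacting atoms can be read off the reaction as drawn, `C[C@@H:8]1[CH:7]=[C:4](c2ccc(C#N)cc2)[CH2:9][N:5]=[N:1]1>>C/[CH:8]=[CH:7]/[C:4](c1ccc(C#N)cc1)=[CH2:9].[N:5]#[N:1]`. The step drawn here, read from left to right, is a retro-Diels-Alder loss of dinitrogen from a 3,6-dihydropyridazine to a diene. The reactant is a six-membered ring of four carbons and two nitrogens, and the two nitrogens, N1 and N5, are adjacent and joined by a double bond. C8, bonded to N1, carries a methyl group and one hydrogen, and it is a stereocentre with its configuration drawn. C9, bonded to N5, is a methylene carbon. Between these two carbons lies the carbon-carbon double bond of the ring, C7-C4. C7, next to C8, bears one hydrogen; C4, next to C9, bears a phenyl ring with a cyano group para to its point of attachment. Two bonds break, C8-N1 and C9-N5, and these are the two links between the nitrogens and carbon. N5-N1 rises to a triple bond, and the two nitrogen atoms leave as dinitrogen. C7-C4 drops to a single bond. C8-C7 rises to a double bond, drawn trans, with the methyl group on C8 and the carbon C4 on opposite sides of it; C8 is no stereocentre in the product. C4-C9 rises to a double bond that ends in a methylene end. The four carbons C8, C7, C4 and C9 form an open chain in the product, with the cyano-bearing phenyl ring on the inner carbon C4. The geometries are those optimised in the gas phase, and a solvent model enters by single-point energies on them; the barriers told here are electronic energies, all at B3LYP-D3(BJ)/def2-SVP; each barrier stands above the reactant at its lowest located minimum. For this step the calculation gives a barrier of 10.4 kcal/mol in a conductor-like polarizable continuum model of acetonitrile and of 11.1 kcal/mol in the SMD (solvation model based on density) continuum model of acetonitrile, and the shift is +0.7 kcal/mol. In the class as counted, 345 steps, the shift of the barrier has +0.7 kcal/mol as its median and +0.5 kcal/mol to +0.9 kcal/mol as the span of eight in ten; this step, itself counted, lies within that span. For a further step that belongs to this class, the barrier in the conductor-like model of acetonitrile plus 0.7 kcal/mol serves as the estimate of the one in the SMD model of acetonitrile; the margin that goes with the estimate is 0.2 kcal/mol, the farthest that the span runs from its median; the margin is as wide as the shift scatters in the class and says nothing of a model's accuracy. For the step at hand, 10.4 kcal/mol plus 0.7 kcal/mol gives 11.1 kcal/mol, the very value computed in the SMD model of acetonitrile, to the tenth; with nothing added the gap would be 0.7 kcal/mol.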